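The forecaster could see the two drawn molecules, the named atoms and the bonds that change; it could see no geometry, no energy and no bond order of the calculation. To fix the names, partner A is `[BH3-:8][NH3+:1]`, which bears N1, H1, H8 and B8, and partner B is `[CH2:5]=[O:3]`, which bears O3 and C5. As drawn, boron carries a formal negative charge and nitrogen a formal positive one. Each of these two atoms bears hydrogen, and one hydrogen from each end is named here after the atom it starts on. The other molecule has a carbon-oxygen double bond and two hydrogens on carbon. The whole change reads `[BH3-:8][NH3+:1].[CH2:5]=[O:3]>>[BH2:8][NH2:1].[CH3:5][OH:3]`. H1-O3 forms and H8-C5 forms. H1-N1 breaks and B8-H8 breaks. The products as drawn are `BN` and `[CH3:5][OH:3]`, and C5-O3 drops to a single bond on the way to the second of them.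

From these structures the forecaster reasoned that both hydrogens would pass across in a single cyclic arrangement. It reasoned that H8 would travel as a hydride and that H1 would travel as a proton. The forecaster thought the two transfers would help each other. Boron, on giving up its hydride, was expected to draw electron density from nitrogen and to make H1 more acidic. Oxygen was expected to become more basic as the hydride reached C5. The forecaster judged the boron-hydrogen bond to be the weaker and, mistakenly, the more polarised of the two breaking bonds (the nitrogen-hydrogen bond is the more polar), so it expected the hydride motion to run ahead of the proton motion. The unhindered carbonyl carbon should, in the forecaster's view, accept a hydride readily. The forecaster argued that the two new bonds would be strong and that the two broken bonds would be comparatively weak. It reasoned that the step should therefore release much energy. From such a release the forecaster inferred that the transition state should look like the reactants, and it expected the barrier above the pre-reaction complex to stay moderate. Since the proton was thought to trail the hydride, the forecaster expected H1-N1 to be stretched only a little at the transition state. It expected H1-O3 to be still long there.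

The geometry comes before the energies. The breaking bond of the proton starts with H1-N1 measuring 1.03 Å at the reactant end of the path, and the optimised saddle point has H1-N1 measuring 1.13 Å at the transition state. On this bond, the forecast of 1.14 Å for H1-N1 was 0.01 Å too long, which counts as a hit. The oxygen end of the same hydrogen shows H1-O3 measuring 1.38 Å, against H1-O3 measuring 0.97 Å at the product end of the path. The blind forecast of 1.48 Å for H1-O3 at the transition state was 0.10 Å too long, which counts as a hit. The hydride is found with B8-H8 measuring 1.35 Å and H8-C5 measuring 1.43 Å.

How far each bond has come is a matter of bond orders; here bond orders are Wiberg bond orders in the IAO basis and charges are IAO charges, at B3LYP-D3(BJ)/def2-SVP. On the hydride side, B8-H8 has made 44% of its change in bond order at the transition state, and H8-C5 has made 41% of its change in bond order. On the proton side, H1-N1 has made 25% of its change in bond order, and H1-O3 has made 26% of its change in bond order. Over the set, on average the four forming and breaking bonds stand at 34% of their change in bond order. The computed path goes with a synchronicity of 0.83 at the transition state, and the path has a single stage. As to where the saddle point lies along the path, the blind forecast that the transition state would be early holds: the transition state is early.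

The energies need a convention: barriers are counted from the complex of the two partners; unless something else is named they are given in electronic energy, in the gas phase, at ωB97M-V/def2-TZVP//B3LYP-D3(BJ)/def2-SVP. Between its two ends the step has a -24.8 kcal/mol reaction energy in electronic energy between the minima at the two ends of the path at ωB97M-V/def2-TZVP//B3LYP-D3(BJ)/def2-SVP in the gas phase. For the climb, the barrier in electronic energy above the complex of the two partners in the gas phase, always with the saddle point and the minima on both sides as optimised at B3LYP-D3(BJ)/def2-SVP, comes to 7.8 kcal/mol at B3LYP-D3(BJ)/def2-SVP, 4.9 kcal/mol at PBE0-D3(BJ)/def2-SVP, 10.0 kcal/mol at ωB97X-D/6-311+G(d,p), 10.0 kcal/mol at ωB97X-D/def2-SVP and 11.2 kcal/mol at ωB97M-V/def2-TZVP. Regarding that height, the blind forecast of 17.0 kcal/mol for the barrier in electronic energy above the complex of the two partners at ωB97M-V/def2-TZVP//B3LYP-D3(BJ)/def2-SVP in the gas phase was 5.8 kcal/mol too high.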